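Let us start with what is drawn. The diene is `CC[c:1]1[cH:6][cH:7][cH:5]o1`, a five-membered ring with one oxygen, and its C1 carries an ethyl group while C5 carries only hydrogen. The partner is `[CH2:3]=[CH:2]C(N)=O`, where C2 bears the amide group and C3 is a plain methylene end. Two bonds form, C1-C2 and C5-C3, and the product `CC[C@:1]12[CH:6]=[CH:7][C@H:5]([CH2:3][C@H:2]1C(N)=O)O2` keeps the oxygen as a bridge between C1 and C5. The reacting atoms make a ring of six at the saddle point, on the exo path with the amide s-cis.

The forecaster reasoned that this ring would be a reluctant diene, since it should give up its cyclic stabilisation on reacting. It thought that the amide would activate the alkene only moderately, because the nitrogen lone pair should push back into the carbonyl. The ethyl group was expected to help the diene slightly. For the reaction energy the forecaster argued that turning two pi bonds into two sigma bonds should release energy, and it reasoned that the cost of the bridged skeleton would consume a good part of the gain.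

Now we need a convention: barriers are counted from the separated molecules; unless something else is named they are given in electronic energy, in the gas phase, at ωB97M-V/def2-TZVP//B3LYP-D3(BJ)/def2-SVP. For the climb the calculation gives a barrier in electronic energy above the separated molecules at ωB97M-V/def2-TZVP//B3LYP-D3(BJ)/def2-SVP in the gas phase that comes to 18.0 kcal/mol. On that height, the blind forecast of 18.0 kcal/mol for the barrier in electronic energy above the separated molecules at ωB97M-V/def2-TZVP//B3LYP-D3(BJ)/def2-SVP in the gas phase came out exactly right, which counts as a hit. Across the whole step we find a reaction energy in electronic energy between the separate, relaxed molecules of the two sides at ωB97M-V/def2-TZVP//B3LYP-D3(BJ)/def2-SVP in the gas phase that comes to -16.9 kcal/mol. The blind forecast of -12.0 kcal/mol for the reaction energy in electronic energy between the separate, relaxed molecules of the two sides at ωB97M-V/def2-TZVP//B3LYP-D3(BJ)/def2-SVP in the gas phase came out 4.9 kcal/mol too high.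

We walk through the kinds of energy next. With vibrations at rest included, going from electronic energy to electronic energy with zero-point energy at B3LYP-D3(BJ)/def2-SVP in the gas phase raises the barrier, counted from the separated molecules, by 1.7 kcal/mol. One rung on, going from electronic energy to enthalpy at B3LYP-D3(BJ)/def2-SVP in the gas phase moves the barrier, counted from the separated molecules, by 0.8 kcal/mol, which counts as about the same. The harmonic free energy yields a barrier in free energy (harmonic, 1 atm) above the separated molecules at ωB97M-V/def2-TZVP//B3LYP-D3(BJ)/def2-SVP in the gas phase that comes to 33.2 kcal/mol. The treatment after Grimme lets each vibration's entropy lie between that of a harmonic oscillator and that of a free rotor, closer to the rotor the softer the vibration, while zero-point energy and enthalpy stay harmonic. With it we obtain a barrier in free energy (low modes after Grimme, 1 atm) above the separated molecules at ωB97M-V/def2-TZVP//B3LYP-D3(BJ)/def2-SVP in the gas phase that comes to 33.5 kcal/mol. Changing the standard state leaves us with a barrier in free energy (low modes after Grimme, 1 M) above the separated molecules at ωB97M-V/def2-TZVP//B3LYP-D3(BJ)/def2-SVP in the gas phase that comes to 31.6 kcal/mol.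

Finally, the starting point of the count. If we begin at the complex, the same saddle point shows a barrier in electronic energy above the complex of the two partners at ωB97M-V/def2-TZVP//B3LYP-D3(BJ)/def2-SVP in the gas phase that comes to 23.1 kcal/mol.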